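`C[C:1](C)=[S+:2][O-:5].C[C:8]#[C:7]C(F)(F)F`

I start with the drawings. Two methyl groups sit on C1 of `C[C:1](C)=[S+:2][O-:5]`. C1 is doubly bonded to S2, and S2 carries O5. In the alkyne, C8 carries a methyl group and C7 carries the group that varies. C1-C8 forms and O5-C7 forms, so a ring of five atoms closes: C1, S2, O5, C7, C8.

Now the one change. `C[C:8]#[C:7]C(F)(F)F` has a trifluoromethyl group on C7, and `CC#Cc1ccccc1Cl` has a 2-chlorophenyl group there. That puts the change directly on an atom that gains a bond.

What comes of that? The forecaster reasoned that the trifluoromethyl group would make the alkyne strongly electron-poor. It reasoned that the group would pull the accepting orbital down in energy. It expected C8 to be the natural site of attack for a nucleophilic C1. The forecaster judged the 2-chlorophenyl ring to be only mildly withdrawing. It mistakenly expected the ortho chlorine to twist that ring out of conjugation, though a ring on a linear triple bond stays conjugated at any angle. The forecaster concluded that the trifluoromethyl member would have the lower barrier. It also expected a gap of a definite size between the two.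

Barriers are counted from the complex of the two partners; unless something else is named they are given in electronic energy, in the gas phase, at ωB97M-V/def2-TZVP//B3LYP-D3(BJ)/def2-SVP. The blind forecast that the trifluoromethyl member would have the lower barrier holds: the barrier in electronic energy above the complex of the two partners at ωB97M-V/def2-TZVP//B3LYP-D3(BJ)/def2-SVP in the gas phase for the trifluoromethyl member, 27.7 kcal/mol, is lower than that for the 2-chlorophenyl member, 33.2 kcal/mol. On the width of the gap, the blind forecast of 3.0 kcal/mol for the gap by which the trifluoromethyl member would lie below the other, both barriers taken in electronic energy above the complex of the two partners at ωB97M-V/def2-TZVP//B3LYP-D3(BJ)/def2-SVP in the gas phase, came out 2.5 kcal/mol too small. I carry one fact forward, that the barrier in electronic energy above the complex of the two partners at ωB97M-V/def2-TZVP//B3LYP-D3(BJ)/def2-SVP in the gas phase of the 2-chlorophenyl member lies 5.5 kcal/mol above that of the trifluoromethyl member.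

Now the saddle points, one bond at a time. The group sits on C7. The bond to ask about is O5-C7. In the optimised structures, O5-C7 at the transition state of the trifluoromethyl member, 2.03 Å, is shorter than that bond at the transition state of the 2-chlorophenyl member, 2.30 Å.

Then I take the other forming bond, C1-C8, at the far end of the alkyne from the group. C1-C8 at the transition state of the 2-chlorophenyl member, 2.15 Å, is shorter than that bond at the transition state of the trifluoromethyl member, 2.35 Å.

How far have the bonds come? The bond orders are of Wiberg's kind, in the IAO basis, at B3LYP-D3(BJ)/def2-SVP. In the calculation, the mean share of their change in bond order that the two forming bonds have made at the transition state of the trifluoromethyl member, 31%, and that at the transition state of the 2-chlorophenyl member, 31%, are about the same. C1-C8 is further along than O5-C7 at the transition state of the 2-chlorophenyl member.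

How evenly do the two forming bonds change? The synchronicity at the transition state of the 2-chlorophenyl member, 0.72, is smaller than that at the transition state of the trifluoromethyl member, 0.98.

Where on the path do these saddle points stand? The transition state is early in both members.

Where does the step end? I follow each path to the closed ring. Computed for the two ends of the path, the reaction energy in electronic energy between the minima at the two ends of the path at ωB97M-V/def2-TZVP//B3LYP-D3(BJ)/def2-SVP in the gas phase for the 2-chlorophenyl member, -37.1 kcal/mol, is higher than that for the trifluoromethyl member, -42.8 kcal/mol.

Does the O5-C7 distance at the transition state go along with the barrier in this pair?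

In this pair the lower barrier in electronic energy above the complex of the two partners at ωB97M-V/def2-TZVP//B3LYP-D3(BJ)/def2-SVP in the gas phase goes with the shorter O5-C7 distance at the transition state.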